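On seeing `CCC[CH2:1][OH:5].C[C@H](F)[CH:8]=[O:2]>>CCC[CH:1]=[O:5].C[C@H](F)[CH2:8][OH:2]`, the forecaster thought that H1 and H5 would cross between the two molecules in one event. The step drawn here, read from left to right, is an uncatalysed transfer of two hydrogens from an alcohol to a carbonyl group. Partner A is `CCC[CH2:1][OH:5]`, which bears C1, H5, O5 and H1, and partner B is `C[C@H](F)[CH:8]=[O:2]`, which bears O2 and C8.

What would have to be known to place the top of that crossing? The propyl chain on C1 was expected to make H1 somewhat easier to release. The forecaster reasoned that the fluorine on the carbon next to C8 would drain electron density from C8 and make it a better acceptor for H1. The forecaster judged that this fluorine would also destabilize the carbonyl side, which would leave the exchange slightly downhill. The forecaster concluded that a nearly symmetric exchange of this kind should have a central transition state. And what of the height? With no metal or acid to polarize the carbonyl, the hydrogens would have to move through a neutral cyclic arrangement. The forecaster argued that this path should govern the barrier, and that the fluorine should trim it a little. For H1 in flight, the forecaster expected the bond to C8 to be slightly longer than the bond to C1.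

Each of these ideas needs a number of its own, and the geometry comes before any energy. Which distances must be known? Those of the two moving hydrogens to their four neighbours C1, C8, O5 and O2. Where does H1 stand relative to C1? The optimised structures have H1-C1 at 1.11 Å at the reactant end of the path, then H1-C1 at 1.35 Å at the transition state. The forecast of 1.35 Å for H1-C1 proved exactly right, which counts as a hit. And relative to C8? Concerning the receiving carbon, the path offers H1-C8 at 1.11 Å at the product end of the path beside H1-C8 at 1.32 Å at the transition state. The forecast of 1.40 Å for H1-C8 proved 0.08 Å too long, which counts as a hit. The second moving hydrogen needs the same check. The computed structure has O5-H5 at 1.16 Å and H5-O2 at 1.23 Å.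

How much bonding survives at that point? Here the charges are IAO charges and the bond orders are of Wiberg's kind, in the IAO basis, at B3LYP-D3(BJ)/def2-SVP. The bonds to H1 show an H1-C1 bond order of 0.44 at the transition state and an H1-C8 bond order of 0.48. The bonds to H5 show an O5-H5 bond order of 0.48 and an H5-O2 bond order of 0.40. The two carbon-oxygen bonds show a C1-O5 bond order of 1.30 and a C8-O2 bond order of 1.32.

How far has each bond come from its starting value? H1-C1 has covered 53% of the way to its product bond order, and H1-C8 has covered 51% of the way to its product bond order. H1-C1 and H1-C8 are about equally far along at the transition state. H5-O2 has covered 45% of the way to its product bond order at the transition state, and O5-H5 has covered 45% of the way to its product bond order. H5-O2 and O5-H5 are about equally far along at the transition state. The four forming and breaking bonds have made 48% of their change in bond order on average at the transition state, and the calculation adds a synchronicity of 0.95 at the transition state. The blind forecast that the transition state would be central holds: the transition state is central. Along the path the bonds change in one stage.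

Does charge pass between the partners during the crossing? Partner A has given up 0.25 e of charge at the transition state, and partner B has taken up 0.25 e of charge at the transition state.

What remains is the energy. The setting, unless another is named: electronic energy, B3LYP-D3(BJ)/def2-TZVP//B3LYP-D3(BJ)/def2-SVP, the gas phase, with a barrier measured from the separated molecules. How is the cost shared between the partners? The electronic distortion energy of partner B at B3LYP-D3(BJ)/def2-SVP in the gas phase, 15.1 kcal/mol, is smaller than that of partner A, 43.7 kcal/mol. The 43.7 kcal/mol of electronic energy to distort partner A, the 15.1 kcal/mol of electronic energy to distort partner B and the electronic interaction energy of -42.4 kcal/mol between them add up to the barrier of 16.4 kcal/mol in electronic energy above the separated molecules at B3LYP-D3(BJ)/def2-SVP in the gas phase. Which pair of orbitals lies closest? The gap from the HOMO of partner A to the LUMO of partner B at B3LYP-D3(BJ)/def2-SVP, 5.9 eV, is smaller than the gap from the HOMO of partner B to the LUMO of partner A at B3LYP-D3(BJ)/def2-SVP, 8.8 eV. The step as a whole comes to a reaction energy of -5.1 kcal/mol in electronic energy between the separate, relaxed molecules of the two sides at B3LYP-D3(BJ)/def2-TZVP//B3LYP-D3(BJ)/def2-SVP in the gas phase. How much of the height depends on the method? Level after level on the same structures (the saddle point and the minima on both sides, from B3LYP-D3(BJ)/def2-SVP), the barrier in electronic energy above the separated molecules in the gas phase reads 16.4 kcal/mol at B3LYP-D3(BJ)/def2-SVP, 22.8 kcal/mol at M06-2X/6-31G(d), 17.6 kcal/mol at PBE0-D3(BJ)/def2-TZVP, 23.9 kcal/mol at ωB97X-D/6-311+G(d,p) and 21.0 kcal/mol at B3LYP-D3(BJ)/def2-TZVP. The blind forecast of 32.0 kcal/mol for the barrier in electronic energy above the separated molecules at B3LYP-D3(BJ)/def2-TZVP//B3LYP-D3(BJ)/def2-SVP in the gas phase proved 11.0 kcal/mol too high.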